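`C[C:8]1=[C:6](C(=O)C(F)(F)F)[C:5](=[O:7])[C:3](=[O:1])[N:10]1C`

Look at the ring as drawn before anything else. It has five atoms: N10, C3, C5, C6 and C8. N10 carries a methyl group, C8 carries a methyl group, and C6 carries the trifluoroacetyl group. C3 and C5 sit side by side, each with a carbonyl oxygen, O1 on C3 and O7 on C5.

Now you can read the step: `C[C:8]1=[C:6](C(=O)C(F)(F)F)[C:5](=[O:7])[C:3](=[O:1])[N:10]1C>>C/[C:8]([C:6](C(=O)C(F)(F)F)=[C:5]=[O:7])=[N:10]\C.[C-:3]#[O+:1]`.

The step drawn here, read from left to right, is a loss of carbon monoxide from a pyrrole-2,3-dione to an imidoylketene.

What has to change? N10-C3 breaks, C3-C5 breaks, and C3 departs with O1. N10-C8 rises to a double bond, C5-C6 rises to a double bond, C3-O1 rises to a triple bond, and C6-C8 drops to a single bond.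

How high should the climb be? The forecaster judged that rupture of two bonds to one carbonyl carbon at once should set the height of the barrier. It reasoned that conjugation in the emerging chain should ease that barrier somewhat. What should the whole step cost? The forecaster argued that losing the amide link should cost energy. The forecaster thought that the conjugated chain and the triple bond of carbon monoxide should pay back part of that cost. It expected the step to end uphill in electronic energy.

Before any number, you need a convention: what follows is electronic energy at ωB97M-V/def2-TZVP on geometries from B3LYP-D3(BJ)/def2-SVP in the gas phase wherever nothing else is named, with each barrier counted from the reactant at its lowest located minimum. Your first number is a barrier in electronic energy above the reactant at its lowest located minimum at ωB97M-V/def2-TZVP//B3LYP-D3(BJ)/def2-SVP in the gas phase that comes to 44.8 kcal/mol. The blind forecast of 34.0 kcal/mol for the barrier in electronic energy above the reactant at its lowest located minimum at ωB97M-V/def2-TZVP//B3LYP-D3(BJ)/def2-SVP in the gas phase lies 10.8 kcal/mol under the calculated value.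

Now walk through the kinds of energy. The first stop is a barrier in electronic energy with zero-point energy above the reactant at its lowest located minimum at ωB97M-V/def2-TZVP//B3LYP-D3(BJ)/def2-SVP in the gas phase that comes to 41.3 kcal/mol.

The enthalpy of activation is the heat content of the transition state minus that of the reactant, vibrational energy included.

For this quantity the calculation has a barrier in enthalpy above the reactant at its lowest located minimum at ωB97M-V/def2-TZVP//B3LYP-D3(BJ)/def2-SVP in the gas phase that comes to 42.1 kcal/mol. The next stop on your way is a barrier in free energy (harmonic, 1 atm) above the reactant at its lowest located minimum at ωB97M-V/def2-TZVP//B3LYP-D3(BJ)/def2-SVP in the gas phase that comes to 39.3 kcal/mol. Switch the standard state and you read a barrier in free energy (harmonic, 1 M) above the reactant at its lowest located minimum at ωB97M-V/def2-TZVP//B3LYP-D3(BJ)/def2-SVP in the gas phase that comes to 39.3 kcal/mol. What about the low modes? Their treatment yields a barrier in free energy (low modes after Grimme, 1 atm) above the reactant at its lowest located minimum at ωB97M-V/def2-TZVP//B3LYP-D3(BJ)/def2-SVP in the gas phase that comes to 40.1 kcal/mol. With the other standard state you find a barrier in free energy (low modes after Grimme, 1 M) above the reactant at its lowest located minimum at ωB97M-V/def2-TZVP//B3LYP-D3(BJ)/def2-SVP in the gas phase that comes to 40.1 kcal/mol.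

Where does the count begin? The minimum at the reactant end of the path is a starting point of its own, and it carries a barrier in electronic energy above the minimum at the reactant end of the path at ωB97M-V/def2-TZVP//B3LYP-D3(BJ)/def2-SVP in the gas phase that comes to 45.0 kcal/mol.

And where does the step lead? The path ends with a 29.2 kcal/mol reaction energy in electronic energy between the minima at the two ends of the path at ωB97M-V/def2-TZVP//B3LYP-D3(BJ)/def2-SVP in the gas phase. It also carries a 38.4 kcal/mol reaction energy in electronic energy between the minima at the two ends of the path at B3LYP-D3(BJ)/def2-SVP in the gas phase. The products stand at a 31.3 kcal/mol reaction energy in electronic energy between the separate, relaxed molecules of the two sides at ωB97M-V/def2-TZVP//B3LYP-D3(BJ)/def2-SVP in the gas phase. The blind forecast of 6.0 kcal/mol for the reaction energy in electronic energy between the separate, relaxed molecules of the two sides at ωB97M-V/def2-TZVP//B3LYP-D3(BJ)/def2-SVP in the gas phase lies 25.3 kcal/mol under the calculated value.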